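Question: in `CC/[CH:1]=[N+:6](/C)[CH2-:4].CO/[CH:8]=[CH:2]/C>>CC[C@@H:1]1[N:6](C)[CH2:4][C@@H:8](OC)[C@@H:2]1C`, which bonds have to be made and broken, what sits at the reacting atoms, and what margin belongs on the barrier of a further step of this kind?

The step drawn here, read from left to right, is a 1,3-dipolar cycloaddition of an azomethine ylide to an alkene.

C1-C2 and C4-C8 have to be made, two new carbon-carbon single bonds, and no bond breaks: C1-N6 drops to a single bond and C2-C8 drops to a single bond. The azomethine ylide `[CH2-:4]/[N+:6](C)=[CH:1]\CC` offers the chain of C1, N6 and C4. C1 carries an ethyl group and one hydrogen and is double-bonded to N6; N6 carries a methyl group and the formal positive charge; C4 is a methylene end with the formal negative charge. The alkene `C/[CH:2]=[CH:8]/OC` is drawn trans, with a methoxy group and one hydrogen on C8 and a methyl group and one hydrogen on C2. At the saddle point the reacting atoms form a ring of five atoms, exo with the methyl group on C2 as reference. The product `CC[C@H:1]1[C@@H:2](C)[C@H:8](OC)[CH2:4][N:6]1C` holds a new five-membered ring, running C1, C2, C8, C4, N6, and neither N6 nor C4 bears a formal charge in it.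

The two barriers are taken from the separated molecules; one level serves throughout, B3LYP-D3(BJ)/def2-SVP in the gas phase, for geometries and harmonic frequencies too; in this class two molecules meet at the saddle point. Vibrations keep half a quantum each even at absolute zero: the zero-point energy; its change on the way to the saddle point goes into the barrier. This step shows 3.0 kcal/mol as electronic barrier and 5.0 kcal/mol with zero-point energy, hence a correction of +2.0 kcal/mol. 170 of this class's steps give a median correction of +1.5 kcal/mol; their middle four fifths span +1.1 kcal/mol to +1.9 kcal/mol; the step told here lies over that range. With only the electronic barrier of a further step in hand: add 1.5 kcal/mol, keep 0.4 kcal/mol as margin; at least four of five counted steps lay inside. Applied here the rule yields 4.5 kcal/mol, the calculation 5.0 kcal/mol; that leaves 0.5 kcal/mol, which is outside the margin.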